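`CS[C:5](=[S:7])[O:6][C@:2](C)(C(=O)N(C)C)[CH3:3]`

C2 carries four groups: a methyl group, the dimethylamide group, O6 and C3, itself a methyl carbon that holds H3. O6 links C2 to C5, and C5 bears S7 by a double bond, plus a methylsulfanyl group. The step as drawn: `CS[C:5](=[S:7])[O:6][C@:2](C)(C(=O)N(C)C)[CH3:3]>>CS[C:5]([SH:7])=[O:6].CN(C)C(=O)[C:2](C)=[CH2:3]`. As drawn, from left to right, this step is a Chugaev elimination.

Reading the two sides: H3-S7 forms, while H3-C3 and C2-O6 break. C3-C2 rises to a double bond, O6-C5 rises to a double bond, and C5-S7 drops to a single bond. The saddle point and the minima on both sides were optimised at B3LYP-D3(BJ)/def2-SVP, and at the saddle point the reacting atoms form a ring of six atoms. Every other level here is a single point on those geometries.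

How high is the barrier at each level? What does each level give for the reaction energy? How far apart are the numbers from level to level?

Unless the sentence names something else, read every energy as electronic energy at B3LYP-D3(BJ)/def2-SVP in the gas phase and every barrier as measured from the reactant at its lowest located minimum. The calculation gives a barrier of 28.0 kcal/mol at B3LYP-D3(BJ)/def2-SVP in the gas phase, in electronic energy, above the reactant at its lowest located minimum. Another functional on that basis set brings a barrier of 30.7 kcal/mol at PBE0-D3(BJ)/def2-SVP//B3LYP-D3(BJ)/def2-SVP in the gas phase, in electronic energy, above the reactant at its lowest located minimum. A third functional on that basis set comes out with a barrier of 34.2 kcal/mol at ωB97X-D/def2-SVP//B3LYP-D3(BJ)/def2-SVP in the gas phase, in electronic energy, above the reactant at its lowest located minimum. Keeping that functional and changing the basis set yields a barrier of 32.8 kcal/mol at ωB97X-D/def2-TZVP//B3LYP-D3(BJ)/def2-SVP in the gas phase, in electronic energy, above the reactant at its lowest located minimum. With a further basis set it shows a barrier of 31.9 kcal/mol at ωB97X-D/6-311+G(d,p)//B3LYP-D3(BJ)/def2-SVP in the gas phase, in electronic energy, above the reactant at its lowest located minimum. The remaining level, with its own functional and basis set, carries a barrier of 38.4 kcal/mol at M06-2X/6-31G(d)//B3LYP-D3(BJ)/def2-SVP in the gas phase, in electronic energy, above the reactant at its lowest located minimum.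

Now the two sides of the reaction, in the same order of levels. The starting entry is a reaction energy of 13.7 kcal/mol at B3LYP-D3(BJ)/def2-SVP in the gas phase, in electronic energy, between the separate, relaxed molecules of the two sides. Next comes a reaction energy of 17.0 kcal/mol at PBE0-D3(BJ)/def2-SVP//B3LYP-D3(BJ)/def2-SVP in the gas phase, in electronic energy, between the separate, relaxed molecules of the two sides. The third functional contributes a reaction energy of 14.1 kcal/mol at ωB97X-D/def2-SVP//B3LYP-D3(BJ)/def2-SVP in the gas phase, in electronic energy, between the separate, relaxed molecules of the two sides, a reaction energy of 8.1 kcal/mol at ωB97X-D/def2-TZVP//B3LYP-D3(BJ)/def2-SVP in the gas phase, in electronic energy, between the separate, relaxed molecules of the two sides and a reaction energy of 9.9 kcal/mol at ωB97X-D/6-311+G(d,p)//B3LYP-D3(BJ)/def2-SVP in the gas phase, in electronic energy, between the separate, relaxed molecules of the two sides. The remaining level closes the list with a reaction energy of 19.6 kcal/mol at M06-2X/6-31G(d)//B3LYP-D3(BJ)/def2-SVP in the gas phase, in electronic energy, between the separate, relaxed molecules of the two sides.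

Then the shifts in the barrier against the geometry's own level, order unchanged. For the second functional, going from B3LYP-D3(BJ)/def2-SVP to PBE0-D3(BJ)/def2-SVP//B3LYP-D3(BJ)/def2-SVP, in electronic energy in the gas phase, raises the barrier, counted from the reactant at its lowest located minimum, by 2.7 kcal/mol. For the third functional on the shared basis set, going from B3LYP-D3(BJ)/def2-SVP to ωB97X-D/def2-SVP//B3LYP-D3(BJ)/def2-SVP, in electronic energy in the gas phase, raises the barrier, counted from the reactant at its lowest located minimum, by 6.2 kcal/mol. Changing its basis set, going from B3LYP-D3(BJ)/def2-SVP to ωB97X-D/def2-TZVP//B3LYP-D3(BJ)/def2-SVP, in electronic energy in the gas phase, raises the barrier, counted from the reactant at its lowest located minimum, by 4.8 kcal/mol. With the further basis set, going from B3LYP-D3(BJ)/def2-SVP to ωB97X-D/6-311+G(d,p)//B3LYP-D3(BJ)/def2-SVP, in electronic energy in the gas phase, raises the barrier, counted from the reactant at its lowest located minimum, by 3.9 kcal/mol. For the remaining level, going from B3LYP-D3(BJ)/def2-SVP to M06-2X/6-31G(d)//B3LYP-D3(BJ)/def2-SVP, in electronic energy in the gas phase, raises the barrier, counted from the reactant at its lowest located minimum, by 10.4 kcal/mol.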